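`C=[C:6](C)/[C:8](C)=[CH:1]\[O:5]O`

A hydroperoxy group and one hydrogen sit on C1 in the reaction `C=[C:6](C)/[C:8](C)=[CH:1]\[O:5]O>>C[C:8]#[CH:1].C=[C:6](C)[O:5]O`, and the neighbouring atom C8 carries a methyl group. What changes in this step is this: a carbon-oxygen bond forms, a carbon-carbon bond breaks, a carbon-oxygen bond breaks and a carbon-carbon double bond becomes a triple bond; the class of this step holds steps that start from one molecule, taken from a public data set and computed anew, that share one pattern of such changes with it. For the class it counts which bonds change and which of them share an atom, nothing else in the molecule; no member has more than 10 non-hydrogen atoms. The reactant is one open-chain molecule, a diene whose backbone consists of C1, C8, C6 and a methylene carbon. One double bond joins C1 to C8, the other joins C6 to the methylene carbon, and the single bond C8-C6 lies between them. C6 carries a methyl group of its own, which places a methyl group on each of the two inner carbons of the diene. O5 is the oxygen bonded to C1, and the hydroxyl group on O5 completes the hydroperoxy group. In this step the C6-O5 bond forms, the C1-O5 bond and the C8-C6 bond break, and C8-C1 becomes a triple bond. At the saddle point C1, O5, C6 and C8 make up a ring of four atoms. The products are two molecules. One is propyne, `[CH:1]#[C:8]C`, in which the new triple bond joins C8, bearing its methyl group, to C1, bearing its hydrogen. The other is `C=[C:6](C)[O:5]O`, in which the new bond puts O5 on C6, and C6 now bears the hydroperoxy group, its methyl group and its double bond to the methylene carbon. B3LYP-D3(BJ)/def2-SVP for energies, geometries and harmonic frequencies alike, an ideal gas at 298.15 K and 1 atm; in this class one molecule passes through the saddle point, and barriers count from the minimum at the reactant end of the path. From electronic to Gibbs free energy a barrier adds three changes: zero-point energy, thermal enthalpy, and entropy times minus the temperature. This step's barrier goes from 96.6 kcal/mol in electronic energy to 92.4 kcal/mol in free energy: by -4.2 kcal/mol. -0.2 kcal/mol is the entropy term by itself: translation and nearly all rotation of the single molecule carry through to the saddle point unchanged. -3.0 kcal/mol is the median correction over 78 of the class's steps, and -4.5 kcal/mol to -2.0 kcal/mol holds four in five of them; the step told here lies inside that range. On a further step of the class take 3.0 kcal/mol off the electronic barrier and keep a margin of 1.5 kcal/mol: that held in at least four of five counted steps. 96.6 kcal/mol less 3.0 kcal/mol leaves 93.6 kcal/mol; computed: 92.4 kcal/mol; the gap, 1.2 kcal/mol, lies inside the margin.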